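Look first at the bonds that form and break in this nickel alkyl chloride with its carbene ligand: `[Ni:2](<-[C:6]1N(C=CN1c1c(cc(cc1C)C)C)c1c(C)cc(cc1C)C)([Cl:5])[CH2:4][CH2:1]c1c(nc(Nc2c(C)cccc2)nc1)NC>>[NiH:2]<-1(<-[C:6]2N(C=CN2c2c(cc(cc2C)C)C)c2c(cc(cc2C)C)C)([Cl:5])<-[CH2:4]=[CH:1]1c1cnc(nc1NC)Nc1ccccc1C`. In the drawing Ni2-H1 forms, and C1-H1 breaks; C1 joins Ni2 as part of the bound alkene. What happens here is the loss of a beta hydrogen from a nickel alkyl to the metal. The ligands of Ni2 at the start include a dimesityl imidazolylidene carbene and chloride. The energies and structures were produced by OrbMol v2, a neural network potential. At the start H1 and C1 are held by Ni2 in an agostic contact, which the drawing leaves out. The alkyl chain runs from Ni2 through C4 to C1, and C1 bears a six-membered pyrimidine ring. That ring carries a methylamino group on the carbon next to the one bonded to C1, and an amino link to a methylphenyl ring on the carbon between its nitrogens. The carbene sits in a five-membered ring, with a mesityl group on each nitrogen. The complex was taken as a singlet throughout.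

The forecaster had the structures, the type of step, the method and a remark on the start, but no number. The forecaster read the start as a neutral nickel alkyl in which the agostic contact had already loosened C1-H1, and it judged that the step needed only a small motion, with H1 sliding onto the metal as C1 swung in. It reasoned that a first-row metal with a weak agostic contact and a fairly strong bond to hydride pointed to a low barrier. Against that it weighed the neutral metal, less electrophilic than a cationic one, and the strong carbene opposite C4, which it thought would weaken the hold on the growing alkene. It took the hydride-alkene product to be uphill and the saddle point to be late, lying near that product in energy. The pyrimidine on C1 seemed a help to it, as an electron-poor ring that shares electrons with the new alkene and lets it accept electrons from nickel, but it was probably mistaken in taking the ring as electron-poor, since the two amino groups make the ring electron-rich at the carbon bonded to C1. The methylamino group and the mesityl groups it counted as minor, the mesityl groups pressing on the start and the saddle point about equally. It ended by committing to a modest barrier and a nearly complete bond from nickel to hydrogen at the saddle point.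

Here is what the calculation gave, starting with the hydrogen in transit. At the saddle point Ni2-H1 reads 1.44 Å; it is 1.59 Å in the reactant form and 1.43 Å in the product form. The guess of 1.48 Å for Ni2-H1 in the transition state came out 0.04 Å too long. In the reactant form C1-H1 is 1.24 Å, and Ni2-C1 is 2.12 Å in the reactant form. The saddle-point length of C1-H1 is left out, as the method fixes it less well. The alkyl carbons come next. In the reactant form Ni2-C4 is 1.89 Å, at the saddle point 2.00 Å. C4-C1 is 1.40 Å in the transition structure, against 1.47 Å in the reactant form and 1.36 Å in the product form. The other ligands on nickel stay bonded from start to end. Ni2-Cl5 passes from 2.19 Å through 2.24 Å at the transition state to 2.27 Å, and Ni2-C6 goes from 1.95 Å through 1.91 Å in the transition structure to 1.87 Å. On Ni2, C4 lies opposite C6 at the start and the former H1 opposite Cl5 at the end; rearranged forms were left out.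

Now for the energies. OrbMol v2 imitates ωB97M-V/def2-TZVPD, and a small network trained at this level on like steps corrected its electronic energies. Keep the drawing beside you for this last part. Barriers count from the starting minimum, in gas-phase electronic energy, unless noted. This step has a barrier that comes to 1.8 kcal/mol in electronic energy. The barrier is that of one initial conformer. The end lies at -0.6 kcal/mol in electronic energy against the start, which counts as level. On the barrier in electronic energy the forecaster said 7.0 kcal/mol, which is 5.2 kcal/mol too high. One barrier of the step, forward or back, lies near the method's error. The step also carries a free energy barrier of 2.1 kcal/mol at 298 K and one atmosphere (low modes treated after Grimme). The thermal terms stem from the uncorrected potential. In free energy at 298 K the end lies at 0.4 kcal/mol against the start. Electronic energies contain no zero-point energy, and a hydrogen moves in this step.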